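`CCO[C@H:9]1[O:5][O:4][O:6][C@@H:3]1C`

An ethoxy group and a hydrogen sit on C9, and a methyl group and a hydrogen sit on C3, in the five-membered ring on the left of `CCO[C@H:9]1[O:5][O:4][O:6][C@@H:3]1C>>C/[CH:3]=[O+:6]\[O-:4].CCO[CH:9]=[O:5]`. As drawn, from left to right, this step is a cycloreversion of a primary ozonide to a carbonyl oxide and a carbonyl compound. The ring runs C9, O5, O4, O6, C3 and back to C9: three oxygens in a row, closed by a carbon-carbon bond. C3-C9 breaks, and O4-O5 breaks. No new pair of atoms is joined on the product side. C3-O6 rises to a double bond, and O5-C9 rises to a double bond. The carbonyl oxide holds C3, O6 and O4: the methyl-bearing carbon is double-bonded to O6, which carries the formal positive charge, and O4 at the chain end carries the formal negative charge. The other product holds C9 and O5: it is ethyl formate, an ester with the ethoxy group and a hydrogen on C9. By reaction energy is meant the difference between the separate, relaxed molecules of the two sides; the energies are electronic, in the gas phase; both levels are run on one set of geometries, from B3LYP-D3(BJ)/def2-SVP. For this step the calculation gives a reaction energy of -16.8 kcal/mol at B3LYP-D3(BJ)/def2-SVP and of -12.9 kcal/mol at ωB97M-V/def2-TZVP; the shift is +3.9 kcal/mol. Among the 31 steps counted for this class, the shift has a median of +3.5 kcal/mol, eight of ten from +2.5 kcal/mol to +4.1 kcal/mol; among those counted, this step lies inside that span. With a further step of this class in hand, its reaction energy at B3LYP-D3(BJ)/def2-SVP plus 3.5 kcal/mol stands for the one at ωB97M-V/def2-TZVP, give or take 1.0 kcal/mol, that span's farthest reach from its median; it is the shift's spread that the margin measures: how near either level comes to the true value is another matter. This step by the rule: -16.8 kcal/mol plus 3.5 kcal/mol comes to -13.3 kcal/mol; the calculation at ωB97M-V/def2-TZVP has -12.9 kcal/mol, a gap of 0.4 kcal/mol, inside the margin.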